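In `C[C:6]#[C:1]C.Fc1c(F)c(F)c([S:8][OH:4])c(F)c1F>>C/[CH:6]=[C:1](\C)[S@:8](c1c(F)c(F)c(F)c(F)c1F)=[O:4]`, the bonds to be made are C6-H4 and C1-S8, and the bond to be broken is O4-H4. The step drawn here, read from left to right, is a syn addition of a sulfenic acid to an alkyne over five centres, giving the vinyl sulfoxide. The left side holds two molecules. One is the alkyne `C[C:6]#[C:1]C`, whose two inner atoms, C6 and C1, are joined by a triple bond; each of these atoms carries one methyl group and no hydrogen. The other is pentafluorobenzenesulfenic acid, `[OH:4][S:8]c1c(F)c(F)c(F)c(F)c1F`: a benzene ring with five fluorine atoms, whose sixth ring carbon bears S8. S8 is singly bonded to O4, and O4 carries H4. The right side holds one molecule, `C/[CH:6]=[C:1](\C)[S@@:8](=[O:4])c1c(F)c(F)c(F)c(F)c1F`, which contains every atom of the two reactants. H4 passes from O4 to C6, where it is the only hydrogen, beside the methyl group. C6-C1 is a double bond in the product, with a methyl group on each of its two carbons. As drawn, the two methyl groups stand on one side of that double bond, and H4 and S8 stand on the other side, cis to each other. The sulfur-oxygen link, single in the acid, is drawn double in the sulfoxide. S8 bears three different groups in the product, namely O4, C1 and the pentafluorophenyl ring, and it is drawn as a stereocentre with one configuration. Each reaction energy is taken between the separate, relaxed molecules of the two sides; the geometries come from B3LYP-D3(BJ)/def2-SVP and stay the same at both levels; electronic energies in the gas phase are used throughout. This step's reaction energy is -19.3 kcal/mol at B3LYP-D3(BJ)/def2-SVP and -24.9 kcal/mol at B3LYP-D3(BJ)/def2-TZVP; the shift is -5.6 kcal/mol. In this class, with 289 steps counted, the shift has its median at -5.9 kcal/mol; -6.6 kcal/mol to -4.5 kcal/mol holds eight of ten; this step is among those counted and lies inside that span. On a further step of the class, the class's rule gives that step's reaction energy at B3LYP-D3(BJ)/def2-TZVP as the one at B3LYP-D3(BJ)/def2-SVP less 5.9 kcal/mol, with a margin of 1.4 kcal/mol (how far that span reaches from its median); such a margin covers the move from one level to the other and says nothing of the error left at the second. On this step: -19.3 kcal/mol less 5.9 kcal/mol gives -25.2 kcal/mol, against -24.9 kcal/mol at B3LYP-D3(BJ)/def2-TZVP; the difference, 0.3 kcal/mol, is inside the margin.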